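`C[S:4](C)=O.N#Cc1ccc([C:2](=[O:3])[O:5][OH:9])cc1`

Which bonds change in this step, and what does its barrier come to?

S4-O9 and H9-O3 have to be made, and O9-H9 and O9-O5 have to be broken, in `C[S:4](C)=O.N#Cc1ccc([C:2](=[O:3])[O:5][OH:9])cc1>>C[S:4](C)(=O)=[O:9].N#Cc1ccc([C:2]([OH:3])=[O:5])cc1`. The step drawn here, read from left to right, is an oxidation of a sulfoxide to a sulfone by a peracid. The barrier is computed for the neutral sulfoxide and the neutral peracid in the gas phase, so it gives no rate, and this step alone does not show how a sulfoxide compares with its sulfide.

The sulfoxide `C[S:4](C)=O` has S4 bonded to two methyl groups and, by a drawn double bond, to its oxygen. The peracid `N#Cc1ccc([C:2](=[O:3])[O:5][OH:9])cc1` has a benzene ring of six carbons carrying two groups opposite each other: a cyano group and the peracid group. In the peracid group, C2 stands on the ring, with a double bond to O3 and a single bond to O5. O5 is joined by a single bond to O9, and O9 carries H9.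

The oxygen that moves across is O9. It is lost from O5 as O9-O5 breaks, and S4 takes it up as S4-O9 forms. H9 moves within the peracid: O9-H9 breaks and H9-O3 forms, placing the hydrogen on the carbonyl oxygen. At C2, C2-O3 drops to a single bond and O5-C2 rises to a double bond.

New in the sulfone `C[S:4](C)(=O)=[O:9]` is the oxygen O9 on S4, which now bears two methyl groups and two doubly bonded oxygens. New in the carboxylic acid `N#Cc1ccc([C:2]([OH:3])=[O:5])cc1` is the hydroxyl group of O3 and H9 on C2, beside the double bond to O5.

On geometries from B3LYP-D3(BJ)/def2-SVP throughout: electronic energies in the gas phase, with barriers from the separated molecules. Between B3LYP/def2-SVP and B3LYP-D3(BJ)/def2-SVP this step's barrier moves by -3.2 kcal/mol: from 7.2 kcal/mol to 4.0 kcal/mol. Eight of ten of the 44 steps of its class computed alike show a move between -5.2 kcal/mol and -3.3 kcal/mol, with a median of -4.5 kcal/mol: this step lies over the upper end of that span. For a next step of this class computed alike, add the class's median to its barrier at B3LYP/def2-SVP and allow 1.2 kcal/mol either way for the barrier at B3LYP-D3(BJ)/def2-SVP: in the class itself that held for eight of ten or more of the steps. This step's own barriers, 7.2 kcal/mol at B3LYP/def2-SVP and 4.0 kcal/mol at B3LYP-D3(BJ)/def2-SVP, differ by 3.2 kcal/mol; once the median is added the distance is 1.3 kcal/mol (the sum: 2.7 kcal/mol): outside the allowance. This step is itself among the 44 steps counted.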